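The bonds to track in `C/[C:1](=[CH:3]/[CH-:4][N+:7](c1ccc([N+](=O)[O-])cc1)=[CH2:10])[CH3:9]>>C[C:1](/[CH:3]=[CH:4]\[N:7](c1ccc([N+](=O)[O-])cc1)[CH3:10])=[CH2:9]` are H9-C10 and H9-C9: H9-C10 forms, H9-C9 breaks. As drawn, from left to right, this step is a [1,6] shift of hydrogen from a methyl group, cis to the dipole on the far carbon of the vinyl group, to the methylene end of a vinyl azomethine ylide, giving an N-methyl-1-aminodiene. Reading the drawing: H9 sits on the methyl carbon C9, attached to C1, and it has to reach C10, the methylene end bonded to N7. In the product C10 carries three hydrogens. C9-C1 rises to a double bond, and C3-C4 rises to a double bond. C1-C3 drops to a single bond, and N7-C10 drops to a single bond. The formal plus on N7 and the formal minus on C4 are gone on the right-hand side. The nitrophenyl group on N7 is drawn the same on both sides.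

The saddle point and the minima on both sides were optimised at B3LYP-D3(BJ)/def2-SVP in gas phase; every other level in these notes is a single point on those structures. So, questions for myself. How high is the climb for H9 between C9 and C10? What is the energy gap between the two ends of the step? And what does each single-point level give for those two numbers?

Convention for these notes: here the level is B3LYP-D3(BJ)/def2-SVP in the gas phase, energies are told in electronic energy and a barrier is measured from the reactant at its lowest located minimum, save where something else is named. Carrying H9 from C9 to C10 takes a barrier of 3.6 kcal/mol in electronic energy above the reactant at its lowest located minimum at B3LYP-D3(BJ)/def2-SVP in the gas phase. Between the two ends of the step lies a reaction energy that comes to -28.4 kcal/mol in electronic energy between the reactant and the product, each at its lowest located minimum at B3LYP-D3(BJ)/def2-SVP in the gas phase.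

Now the single points, and B3LYP/6-31G(d) comes up next. The saddle point here carries a barrier of 4.9 kcal/mol in electronic energy above the reactant at its lowest located minimum at B3LYP/6-31G(d)//B3LYP-D3(BJ)/def2-SVP in the gas phase. For the ends of the step, the calculation has a reaction energy that comes to -28.2 kcal/mol in electronic energy between the reactant and the product, each at its lowest located minimum at B3LYP/6-31G(d)//B3LYP-D3(BJ)/def2-SVP in the gas phase. Write down the shift too: set against B3LYP-D3(BJ)/def2-SVP, B3LYP/6-31G(d)//B3LYP-D3(BJ)/def2-SVP raises the barrier, counted from the reactant at its lowest located minimum, by 1.3 kcal/mol; both barriers are in electronic energy in the gas phase.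

Another functional: PBE0-D3(BJ)/def2-SVP. Carrying H9 across now takes a barrier of 1.9 kcal/mol in electronic energy above the reactant at its lowest located minimum at PBE0-D3(BJ)/def2-SVP//B3LYP-D3(BJ)/def2-SVP in the gas phase. The two ends are separated by a reaction energy that comes to -28.7 kcal/mol in electronic energy between the reactant and the product, each at its lowest located minimum at PBE0-D3(BJ)/def2-SVP//B3LYP-D3(BJ)/def2-SVP in the gas phase. Its shift goes in the notes as well: set against B3LYP-D3(BJ)/def2-SVP, PBE0-D3(BJ)/def2-SVP//B3LYP-D3(BJ)/def2-SVP lowers the barrier, counted from the reactant at its lowest located minimum, by 1.7 kcal/mol; both barriers are in electronic energy in the gas phase.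

The remaining three levels share a functional and go basis set by basis set: ωB97X-D/def2-SVP, ωB97X-D/6-311+G(d,p), ωB97X-D/def2-TZVP. With def2-SVP structures untouched, the opening entry has a barrier of 2.9 kcal/mol in electronic energy above the reactant at its lowest located minimum at ωB97X-D/def2-SVP//B3LYP-D3(BJ)/def2-SVP in the gas phase. Its ends give a reaction energy that comes to -32.5 kcal/mol in electronic energy between the reactant and the product, each at its lowest located minimum at ωB97X-D/def2-SVP//B3LYP-D3(BJ)/def2-SVP in the gas phase. The shift entry: set against B3LYP-D3(BJ)/def2-SVP, ωB97X-D/def2-SVP//B3LYP-D3(BJ)/def2-SVP moves the barrier, counted from the reactant at its lowest located minimum, by 0.7 kcal/mol: the two values count as about the same; both barriers are in electronic energy in the gas phase.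

The second entry of the three has a barrier of 4.4 kcal/mol in electronic energy above the reactant at its lowest located minimum at ωB97X-D/6-311+G(d,p)//B3LYP-D3(BJ)/def2-SVP in the gas phase. Its ends give a reaction energy that comes to -32.7 kcal/mol in electronic energy between the reactant and the product, each at its lowest located minimum at ωB97X-D/6-311+G(d,p)//B3LYP-D3(BJ)/def2-SVP in the gas phase. Shift entry again: set against B3LYP-D3(BJ)/def2-SVP, ωB97X-D/6-311+G(d,p)//B3LYP-D3(BJ)/def2-SVP moves the barrier, counted from the reactant at its lowest located minimum, by 0.8 kcal/mol: the two values count as about the same; both barriers are in electronic energy in the gas phase.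

The third entry has a barrier of 5.2 kcal/mol in electronic energy above the reactant at its lowest located minimum at ωB97X-D/def2-TZVP//B3LYP-D3(BJ)/def2-SVP in the gas phase. Its ends give a reaction energy that comes to -31.8 kcal/mol in electronic energy between the reactant and the product, each at its lowest located minimum at ωB97X-D/def2-TZVP//B3LYP-D3(BJ)/def2-SVP in the gas phase. Closing shift entry: set against B3LYP-D3(BJ)/def2-SVP, ωB97X-D/def2-TZVP//B3LYP-D3(BJ)/def2-SVP raises the barrier, counted from the reactant at its lowest located minimum, by 1.6 kcal/mol; both barriers are in electronic energy in the gas phase.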